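Consider the reactant end of the path, before any bond has started to change. The reaction as drawn is `C[C:1]#[N+:9][O-:2].C[C:5](C(F)(F)F)=[O:3]>>C[C:1]1=[N:9][O:2][C@@:5](C)(C(F)(F)F)[O:3]1`. As drawn, from left to right, this step is a 1,3-dipolar cycloaddition of a nitrile oxide to a carbonyl group.

Two molecules stand at this end. One is the nitrile oxide `C[C:1]#[N+:9][O-:2]`. In it, C1 is joined to N9 by a triple bond, and N9 is joined to O2 by a single bond. N9 carries a formal positive charge and O2 a formal negative charge. C1 bears a methyl group as its one substituent, while N9 and O2 bear no further group.

The other molecule is the ketone `C[C:5](=[O:3])C(F)(F)F`, trifluoroacetone. Here C5 is joined to O3 by a double bond, and C5 bears a methyl group and a trifluoromethyl group. The three fluorine atoms stand on the carbon next to C5, and none stands on a reacting atom. O3 is a terminal atom with no substituent.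

The product is `C[C:1]1=[N:9][O:2][C@@:5](C)(C(F)(F)F)[O:3]1`. It contains a five-membered ring made of C1, N9, O2, C5 and O3. Reading the two ends against each other, two new bonds form: C1-O3 and O2-C5. Each joins a carbon to an oxygen, one end of the nitrile oxide to one atom of the carbonyl group. O3-C5 drops to a single bond, and C1-N9 drops to a double bond. N9-O2 is drawn as a single bond at both ends, and the drawing says nothing further about it.

No connection between atoms is lost: every pair bonded at the reactant end stays bonded in the product. The formal charges are gone from the drawn product. C1 keeps its methyl group, and C5 keeps both its methyl group and its trifluoromethyl group. With O2 and O3 as its other two neighbours, C5 now carries four different substituents and is drawn with one configuration.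

What the drawings fix is which atoms end up joined. They leave open how far each of these changes has gone at any point between the two ends. That question belongs to the path traced from the saddle point down to both ends. At that saddle point the reacting atoms C1, N9, O2, C5 and O3 form a ring of five atoms.

Counted from the complex of the two partners, the energies are electronic, at B3LYP-D3(BJ)/def2-SVP in the gas phase; how far a bond has come is measured by the share made of its change in Wiberg bond order from end to end of the path. The barrier comes to 14.1 kcal/mol, the reaction energy to -28.4 kcal/mol. The saddle point has C1-O3 at 2.01 Å (bond order 0.28) and O2-C5 at 2.05 Å (bond order 0.32). At the saddle point the two forming bonds have come 30% of their way on the mean; its class, 50 steps computed alike, has a median of 30%, with eight of ten from 27% to 31%: this step lies at that median. Of these steps the half with a reaction energy of -28.4 kcal/mol or under has its saddle points at a median of 29%, the other half at 31%: in this class the bonds have come less far at the saddle points of the more downhill steps; this step is of the more downhill half. Three classes computed alike, in the order of their median reaction energies, each with that median and with the median of how far the bonds have come at its saddle points: a 1,3-dipolar cycloaddition of a nitrile sulfide to an alkyne, 382 steps: -75.1 kcal/mol, 18%; this step's class, 50 steps: -28.4 kcal/mol, 30%; a 1,3-shift of a silyl group from nitrogen to oxygen, 90 steps: +4.7 kcal/mol, 50%. In this step's class the bonds have come within 3 points of the class's median in eight of ten or more of the steps: so much to allow for on a next step of the class; less far the more downhill that next step is. This step's reaction energy is better taken from ωB97M-V/def2-TZVP, which on the same geometries gives -36.9 kcal/mol. At ωB97M-V/def2-TZVP the median reaction energy for this step's class would be about -38 kcal/mol in place of -28.4 kcal/mol. At ωB97M-V/def2-TZVP the median reaction energy for the 1,3-dipolar cycloaddition of a nitrile sulfide to an alkyne would be about -83 kcal/mol in place of -75.1 kcal/mol.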